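Reading the drawing first: `O=[N+]([O-])[C@H:4]1[CH:1]=[N:6][CH2:3]1>>O=[N+]([O-])/[CH:4]=[CH:1]/[N:6]=[CH2:3]`. The nitro group sits on C4, which also carries one hydrogen and is bonded to C1 and C3. C1 carries one hydrogen and is double-bonded to N6. C3 is a methylene between N6 and C4. The reactant holds a four-membered ring, and the product is an open chain. Going across the arrow, C4-C3 breaks. C4-C1 rises to a double bond, N6-C3 rises to a double bond, and C1-N6 drops to a single bond. The nitro group stays on C4.

As drawn, from left to right, this step is a four-electron ring opening of a 1-azetine.

There is one saddle point to think about, and several numbers can carry the name "the barrier". How high is it? Which kind of energy is being quoted? From which point is the height counted?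

The baseline needs pinning down. For these notes: unless something else is named, an energy here is an electronic energy at ωB97M-V/def2-TZVP on geometries from B3LYP-D3(BJ)/def2-SVP in the gas phase, and a barrier is counted from the reactant at its lowest located minimum. On that footing the saddle point stands at a 32.3 kcal/mol barrier in electronic energy above the reactant at its lowest located minimum at ωB97M-V/def2-TZVP//B3LYP-D3(BJ)/def2-SVP in the gas phase.

Now the kinds of energy, one at a time, starting from that bare electronic number. Bringing in the zero-point term, the calculation has a 30.6 kcal/mol barrier in electronic energy with zero-point energy above the reactant at its lowest located minimum at ωB97M-V/def2-TZVP//B3LYP-D3(BJ)/def2-SVP in the gas phase. Next on the ladder comes a 30.6 kcal/mol barrier in enthalpy above the reactant at its lowest located minimum at ωB97M-V/def2-TZVP//B3LYP-D3(BJ)/def2-SVP in the gas phase. The free energy arrives as a 31.0 kcal/mol barrier in free energy (harmonic, 1 atm) above the reactant at its lowest located minimum at ωB97M-V/def2-TZVP//B3LYP-D3(BJ)/def2-SVP in the gas phase. Seen as a shift, going from electronic energy to free energy (harmonic, 1 atm) at B3LYP-D3(BJ)/def2-SVP in the gas phase lowers the barrier, counted from the reactant at its lowest located minimum, by 1.3 kcal/mol. Treating the low modes after Grimme gives a 30.7 kcal/mol barrier in free energy (low modes after Grimme, 1 atm) above the reactant at its lowest located minimum at ωB97M-V/def2-TZVP//B3LYP-D3(BJ)/def2-SVP in the gas phase.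

The standard state of a free energy for a dissolved species is the fixed reference concentration at which each species is taken. Under that reference the harmonic treatment has a 31.0 kcal/mol barrier in free energy (harmonic, 1 M) above the reactant at its lowest located minimum at ωB97M-V/def2-TZVP//B3LYP-D3(BJ)/def2-SVP in the gas phase. The low-mode treatment has a 30.7 kcal/mol barrier in free energy (low modes after Grimme, 1 M) above the reactant at its lowest located minimum at ωB97M-V/def2-TZVP//B3LYP-D3(BJ)/def2-SVP in the gas phase.

What about the starting point of the count? The path has a minimum of its own at its reactant end. Counted from there, the saddle point stands at a 32.3 kcal/mol barrier in electronic energy above the minimum at the reactant end of the path at ωB97M-V/def2-TZVP//B3LYP-D3(BJ)/def2-SVP in the gas phase.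

Last, where the step leads. The step has a -4.7 kcal/mol reaction energy in electronic energy between the minima at the two ends of the path at ωB97M-V/def2-TZVP//B3LYP-D3(BJ)/def2-SVP in the gas phase. The step has a -10.1 kcal/mol reaction energy in electronic energy between the minima at the two ends of the path at B3LYP-D3(BJ)/def2-SVP in the gas phase.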